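`C[C:9]([CH3:10])=[C:7](C)[CH-:1][N+:4]#[C:2]c1ccc(F)cc1>>C[C:9](=[CH2:10])/[C:7](C)=[CH:1]\[N:4]=[CH:2]\c1ccc(F)cc1`

`C[C:9]([CH3:10])=[C:7](C)[CH-:1][N+:4]#[C:2]C#N>>C[C:9](=[CH2:10])/[C:7](C)=[CH:1]\[N:4]=[CH:2]\C#N`

As drawn, from left to right, either reaction is a [1,6] shift of hydrogen from a methyl group, cis to the dipole on the far carbon of the vinyl group, to the nitrile carbon of a C-vinyl nitrile ylide, giving a 2-azatriene.

Common to the 4-fluorophenyl member and the cyano member is the chain of atoms C10, C9, C7, C1, N4 and C2. In each reactant C9 carries two methyl groups, one of which is C10 with H10 on it, and a double bond joins C9 to C7. C7 carries its own methyl group and is bonded to C1, a carbon with one hydrogen and the formal negative charge. C1 is bonded to N4, which has the formal positive charge and a triple bond to C2. The drawn change is the same in both reactions: H10-C10 breaks and H10-C2 forms. C10-C9 rises to a double bond, C7-C1 rises to a double bond, and C9-C7 drops to a single bond. The triple bond at N4 is drawn as a double bond in the products. The one group that differs stands on C2: a 4-fluorophenyl ring in the 4-fluorophenyl member, with the fluorine para to the ring's bond to C2, and a cyano group in the cyano member. This group is attached directly to the atom that receives H10, and none of its own bonds is among those drawn as changing. Each product is neutral, with N4 in the chain between C1 and C2, C10 as a methylene end, and the former H10 on C2 beside the group.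

Two barriers that lie 1.0 kcal/mol or less apart count as too close to call; each structure is optimised at B3LYP-D3(BJ)/def2-SVP, and the harmonic frequencies are computed on it at the same level; every barrier below is computed at B3LYP-D3(BJ)/def2-SVP in the gas phase; for either member a barrier is the height above the reactant at its lowest located minimum; 298.15 K and 1 atm, ideal gas, are the conditions of the free energies. The 4-fluorophenyl member comes to a barrier of 11.6 kcal/mol in electronic energy, the cyano member to one of 13.9 kcal/mol: the two lie 2.3 kcal/mol apart, and the 4-fluorophenyl member has the lower barrier. The 4-fluorophenyl member's barrier stands at 11.4 kcal/mol and the cyano member's at 13.5 kcal/mol in free energy; the 4-fluorophenyl member's is the lower by 2.1 kcal/mol. Going from electronic energy to free energy, the barrier of the 4-fluorophenyl member moves by -0.2 kcal/mol, that of the cyano member by -0.4 kcal/mol; taken as the cyano member's barrier less the 4-fluorophenyl member's, the gap is +2.3 kcal/mol in electronic energy and +2.1 kcal/mol in free energy, a move of 0.2 kcal/mol. For the 123 pairs counted in this class, which 113 reactions make up, the median size of a barrier's move is 0.7 kcal/mol, that of a gap's move 0.3 kcal/mol; 0.8 kcal/mol or less is the move of eight gaps in ten; where the gap is called in electronic energy, in 40 pairs, the order holds in free energy in 30, turns in none and is too close to call in 10; the class's count takes in this pair too. If a further pair of this class is in question, the gap in free energy is estimated as the gap in electronic energy, plus or minus 0.8 kcal/mol in eight cases of ten; against a gap's 0.3 kcal/mol, a barrier's own median move is 0.7 kcal/mol: twice as much or more; the 0.8 kcal/mol comes from the spread of the gaps' moves and says nothing of the error of the harmonic treatment. Worked on this pair: a move of 0.2 kcal/mol, within the allowance of 0.8 kcal/mol; the order of the two holds, with the 4-fluorophenyl member the lower in electronic energy as in free energy.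

How often such an estimate holds was counted on some computed cases of the class; for further cases it may hold less often.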